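Let us start with what the drawing shows. The diene `CO[C:8]1=[CH:1][CH:6]=[CH:9]C1` is a five-membered carbocycle with a methoxy group on C8, one end of the conjugated chain C8, C1, C6, C9. The other end, C9, carries only hydrogen, and a methylene carbon joins C9 back to C8. The alkene `N#C/[CH:3]=[CH:5]/Cl` has a cyano group on C3 and a chlorine on C5, placed trans across C3-C5.

In the product `CO[C@@:8]12C[C@@H:9]([CH:6]=[CH:1]1)[C@@H:5](Cl)[C@@H:3]2C#N` the methoxy-bearing carbon is joined to the cyano-bearing carbon, and the unsubstituted diene end is joined to the chlorine-bearing carbon. Two bonds form: C8-C3 is a new bond and C9-C5 is a new bond. C8-C1 drops to a single bond, C6-C9 drops to a single bond, C3-C5 drops to a single bond, and C1-C6 rises to a double bond. At the saddle point the reacting atoms form a ring of six atoms, and the approach is exo.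

We located that saddle point, and the minima on both sides of it, by optimisation at B3LYP-D3(BJ)/def2-SVP in the gas phase. All the other levels we have are single points on those structures. What we want to know at the board is this: how high is the barrier at the level of the optimisation, what does each of the other levels give for it, and by how much does each differ from the starting value?

A convention before any energy: unless something else is named, an energy here is an electronic energy at B3LYP-D3(BJ)/def2-SVP in the gas phase, and a barrier is counted from the separated molecules.

For the climb itself we have all five values side by side: with the saddle point and the minima on both sides kept as optimised at B3LYP-D3(BJ)/def2-SVP, the barrier in electronic energy above the separated molecules in the gas phase comes to 7.1 kcal/mol at B3LYP-D3(BJ)/def2-SVP, 6.0 kcal/mol at B3LYP-D3(BJ)/6-31G(d), 13.0 kcal/mol at M06-2X/def2-TZVP, 4.7 kcal/mol at PBE0-D3(BJ)/def2-SVP and 14.7 kcal/mol at ωB97X-D/def2-TZVP.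

Next the energy of the whole step. The optimisation level gives a reaction energy in electronic energy between the separate, relaxed molecules of the two sides at B3LYP-D3(BJ)/def2-SVP in the gas phase that comes to -24.4 kcal/mol. With the other basis set we find a reaction energy in electronic energy between the separate, relaxed molecules of the two sides at B3LYP-D3(BJ)/6-31G(d)//B3LYP-D3(BJ)/def2-SVP in the gas phase that comes to -26.0 kcal/mol. Then comes a reaction energy in electronic energy between the separate, relaxed molecules of the two sides at M06-2X/def2-TZVP//B3LYP-D3(BJ)/def2-SVP in the gas phase that comes to -25.0 kcal/mol. After it stands a reaction energy in electronic energy between the separate, relaxed molecules of the two sides at PBE0-D3(BJ)/def2-SVP//B3LYP-D3(BJ)/def2-SVP in the gas phase that comes to -33.6 kcal/mol. The fifth entry is a reaction energy in electronic energy between the separate, relaxed molecules of the two sides at ωB97X-D/def2-TZVP//B3LYP-D3(BJ)/def2-SVP in the gas phase that comes to -25.4 kcal/mol.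

Now the shifts in the barrier, in the same order of levels. In electronic energy in the gas phase, the change from B3LYP-D3(BJ)/def2-SVP to B3LYP-D3(BJ)/6-31G(d)//B3LYP-D3(BJ)/def2-SVP lowers the barrier, counted from the separated molecules, by 1.1 kcal/mol. In electronic energy in the gas phase, the change from B3LYP-D3(BJ)/def2-SVP to M06-2X/def2-TZVP//B3LYP-D3(BJ)/def2-SVP raises the barrier, counted from the separated molecules, by 5.9 kcal/mol. In electronic energy in the gas phase, the change from B3LYP-D3(BJ)/def2-SVP to PBE0-D3(BJ)/def2-SVP//B3LYP-D3(BJ)/def2-SVP lowers the barrier, counted from the separated molecules, by 2.3 kcal/mol. In electronic energy in the gas phase, the change from B3LYP-D3(BJ)/def2-SVP to ωB97X-D/def2-TZVP//B3LYP-D3(BJ)/def2-SVP raises the barrier, counted from the separated molecules, by 7.6 kcal/mol.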